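`CN(C)C(=O)[C@@:1](C)([CH3:9])[Se@@:8](C)=[O:5]`

Four groups sit on the reacting carbon C1 in the step as drawn, `CN(C)C(=O)[C@@:1](C)([CH3:9])[Se@@:8](C)=[O:5]>>CN(C)C(=O)[C:1](C)=[CH2:9].C[Se:8][OH:5]`: the carbonyl carbon of a dimethylamide group, an unlabelled methyl group, the labelled methyl carbon C9, and the selenium atom Se8. The step drawn here, read from left to right, is a selenoxide syn elimination. The reactant `CN(C)C(=O)C(C)(C)[Se@@](C)=O` is one open-chain molecule, with no ring and no formal charge drawn on any atom. C1 bears no hydrogen. Its two methyl groups are alike in the plain structure; the labels single out C9, and one of its three hydrogens is here called H9. Se8 is drawn with a defined configuration and carries three groups: C1, a methyl group of its own, and a doubly bonded oxygen, O5. The reacting atoms are therefore H9, C9, C1, Se8 and O5, and five bonds among them change. The H9-O5 bond forms. The H9-C9 bond breaks. The C1-Se8 bond breaks. The C9-C1 bond rises to a double bond. The Se8-O5 bond drops to a single bond. No bond changes within the dimethylamide group, and the methyl groups on C1 and Se8 stay where they are drawn. One molecule gives two products. One product, `[CH2:9]=[C:1](C)C(=O)N(C)C`, has C9 as a methylene end with two hydrogens, doubly bonded to C1, which now bears the dimethylamide group and the unlabelled methyl group. The other, `C[Se:8][OH:5]`, has Se8 bearing its methyl group and O5, and O5 bearing the former H9 as a hydroxyl group. On geometries from B3LYP-D3(BJ)/def2-SVP throughout: electronic energies in the gas phase, with barriers from the reactant at its lowest located minimum. The barrier of this step: 26.4 kcal/mol at M06-2X/def2-TZVP; 27.4 kcal/mol at ωB97M-V/def2-TZVP; the move, +1.0 kcal/mol. The class's own record, 35 steps computed alike: a median move of +0.9 kcal/mol, eight of ten from +0.4 kcal/mol to +1.1 kcal/mol: this step lies inside that span. Add the class's median to a barrier at M06-2X/def2-TZVP: in eight of ten or more of these steps the sum lay within 0.5 kcal/mol of the barrier at ωB97M-V/def2-TZVP; on a next step of the class allow for as much. For this step too the sum came within the allowance: 27.3 kcal/mol, 0.1 kcal/mol from its barrier at ωB97M-V/def2-TZVP; with nothing added the two barriers lie 1.0 kcal/mol apart; this step is itself among the 35 steps counted.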